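`c1cc([C:1]#[CH:7])ccn1.C[S:2][OH:6]`

When people quote "the barrier" of this step, which number do they mean?

Let us begin with the drawing. One molecule is a pyridine ring with an alkyne on the carbon opposite the ring nitrogen: C1 bears the ring, and C7, the terminal carbon, carries its own hydrogen. In the other molecule, sulfur S2 bears a methyl group and O6, and O6 bears H6. Written with labels on the reacting atoms, the step is `c1cc([C:1]#[CH:7])ccn1.C[S:2][OH:6]>>C[S@:2](/[CH:7]=[CH:1]/c1ccncc1)=[O:6]`.

As drawn, from left to right, this step is a syn addition of a sulfenic acid to an alkyne over five centres, giving the vinyl sulfoxide.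

C1-H6 and C7-S2 form, and O6-H6 breaks. All of this passes over one saddle point, and several numbers can be quoted for it. How high does it stand above the two separated molecules? What happens to that height when the kind of energy changes? And what happens when the level of theory changes?

The level is ωB97M-V/def2-TZVP//B3LYP-D3(BJ)/def2-SVP in the gas phase, the energies are given in electronic energy and a barrier is counted from the separated molecules, unless something else is named. For this step the calculation has a barrier of 13.1 kcal/mol in electronic energy above the separated molecules at ωB97M-V/def2-TZVP//B3LYP-D3(BJ)/def2-SVP in the gas phase.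

Now take the kinds of energy in turn. Zero-point energy comes in next, giving a barrier of 12.4 kcal/mol in electronic energy with zero-point energy above the separated molecules at ωB97M-V/def2-TZVP//B3LYP-D3(BJ)/def2-SVP in the gas phase. With enthalpy, the step has a barrier of 11.8 kcal/mol in enthalpy above the separated molecules at ωB97M-V/def2-TZVP//B3LYP-D3(BJ)/def2-SVP in the gas phase.

The free energy of activation is the free-energy difference between the transition state and the separated reactants in their standard state.

Treated harmonically, the step has a barrier of 22.6 kcal/mol in free energy (harmonic, 1 atm) above the separated molecules at ωB97M-V/def2-TZVP//B3LYP-D3(BJ)/def2-SVP in the gas phase. The low modes are the next choice, and with them the calculation arrives at a barrier of 24.2 kcal/mol in free energy (low modes after Grimme, 1 atm) above the separated molecules at ωB97M-V/def2-TZVP//B3LYP-D3(BJ)/def2-SVP in the gas phase. The standard state remains. In the harmonic treatment, the step then has a barrier of 20.7 kcal/mol in free energy (harmonic, 1 M) above the separated molecules at ωB97M-V/def2-TZVP//B3LYP-D3(BJ)/def2-SVP in the gas phase. With the Grimme treatment, the value is a barrier of 22.3 kcal/mol in free energy (low modes after Grimme, 1 M) above the separated molecules at ωB97M-V/def2-TZVP//B3LYP-D3(BJ)/def2-SVP in the gas phase.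

Next, keep the geometries and the electronic energy, and change the level alone. The barrier in electronic energy above the separated molecules in the gas phase, always with the saddle point and the minima on both sides as optimised at B3LYP-D3(BJ)/def2-SVP, comes to 8.9 kcal/mol at B3LYP-D3(BJ)/def2-SVP, 10.0 kcal/mol at B3LYP-D3(BJ)/def2-TZVP, 5.3 kcal/mol at PBE0-D3(BJ)/def2-SVP, 13.0 kcal/mol at ωB97X-D/def2-TZVP and 13.1 kcal/mol at ωB97M-V/def2-TZVP.

Each of these can also be set against the level of the geometries. For the first comparison, in electronic energy in the gas phase, the change from B3LYP-D3(BJ)/def2-SVP to B3LYP-D3(BJ)/def2-TZVP//B3LYP-D3(BJ)/def2-SVP raises the barrier, counted from the separated molecules, by 1.1 kcal/mol. For the second, in electronic energy in the gas phase, the change from B3LYP-D3(BJ)/def2-SVP to PBE0-D3(BJ)/def2-SVP//B3LYP-D3(BJ)/def2-SVP lowers the barrier, counted from the separated molecules, by 3.6 kcal/mol. For the third, in electronic energy in the gas phase, the change from B3LYP-D3(BJ)/def2-SVP to ωB97X-D/def2-TZVP//B3LYP-D3(BJ)/def2-SVP raises the barrier, counted from the separated molecules, by 4.1 kcal/mol.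

The step leads to `C[S@@](=O)/C=C/c1ccncc1`. The calculation shows a reaction energy of -17.2 kcal/mol in electronic energy between the minima at the two ends of the path at B3LYP-D3(BJ)/def2-SVP in the gas phase. It also shows a reaction energy of -25.7 kcal/mol in electronic energy between the minima at the two ends of the path at ωB97M-V/def2-TZVP//B3LYP-D3(BJ)/def2-SVP in the gas phase.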